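Look at the groups around the reacting carbon in this reaction: `CC(C)(C)C[C@@:9]1([N:4](C)C)[N:3]=[N:2]1>>CC(C)(C)C[C:9][N:4](C)C.[N:3]#[N:2]`. What sits on C9? You count four bonds: two into a ring, and two out of it, one to N4, the nitrogen of a dimethylamino group, and one to a methylene carbon that bears a tert-butyl group. As drawn, from left to right, this step is a loss of dinitrogen from a diazirine to a carbene.

Now take the ring. It is three-membered, made of C9, N3 and N2, with C9 bonded to both nitrogens and a double bond joining N3 and N2. Those two nitrogens bear nothing else, neither hydrogen nor any carbon group. Which bonds change as drawn? Two bonds break, C9-N3 and C9-N2, and the ring is gone. N3-N2 remains, and on the right you find it drawn as a triple bond, in dinitrogen, a molecule of its own. One molecule stands on the left of the arrow, two on the right.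

What about the groups outside the ring? The dimethylamino group stands on C9 on both sides of the arrow, with its two methyl groups on N4. The methylene carbon stands on C9 on both sides as well, with its tert-butyl group. No bond inside either group breaks, and C9 carries no hydrogen on either side. What is new in the carbene? C9 now bears just two groups, with two bonds as drawn, to N4 and to the methylene carbon.

Counted from the reactant at its lowest located minimum; in this class one molecule passes through the saddle point; all at B3LYP-D3(BJ)/def2-SVP in the gas phase, the geometries and harmonic frequencies too. Vibrations keep half a quantum each even at absolute zero: the zero-point energy; its change on the way to the saddle point goes into the barrier. In electronic energy 16.1 kcal/mol, with zero-point energy 14.4 kcal/mol: this reaction's correction comes to -1.7 kcal/mol. 53 reactions counted for the class: a median correction of -2.0 kcal/mol, four in five between -2.4 kcal/mol and -1.7 kcal/mol. For a further reaction of the class: its electronic barrier less 2.0 kcal/mol, margin 0.4 kcal/mol: enough in at least four of five counted reactions. 16.1 kcal/mol less 2.0 kcal/mol leaves 14.1 kcal/mol; computed: 14.4 kcal/mol; the gap, 0.3 kcal/mol, lies inside the margin.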